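How do I read two unrelated reactions side by side, starting from nothing but their drawings?

Begin by laying both out, the first reaction `C1[C@@H]2C[C@H:9]([OH:6])[C@H:2]12>>C1C(C[CH:9]=[O:6])[CH2:2]1` and the second reaction `[H]/[N:5]=[N+:8](\[O-])[CH3:11]>>O=[N:8][NH:5][CH3:11]`. Then take them one at a time, and take the first reaction atom by atom, left side before right.

Its left side is a single molecule with five carbons, one oxygen and eight hydrogens. The five carbons make two rings that share one bond, a three-membered ring and a four-membered ring. C2 is one end of that shared bond, and the other end is an unlabelled carbon with one hydrogen. C9 stands next to C2 in the four-membered ring. It carries one hydrogen and the hydroxyl group, whose oxygen is O6 and whose hydrogen is H6. Two methylene carbons finish the rings: one is the third corner of the three-membered ring, and the other closes the four-membered ring between C9 and the unlabelled end of the shared bond. What goes in, then, is a bicyclic alcohol, with its hydroxyl group on the carbon right beside the ring fusion.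

Now the right side, read the same way. The three-membered ring is still there, and the four-membered ring is gone. From the unlabelled end of the old shared bond hangs a chain of two carbons, a methylene group and then an aldehyde group. The aldehyde carbon is C9, with O6 on it by a double bond. C2 is now a plain ring methylene holding two hydrogens, and one of them is the former H6. Count the atoms on this side and you reach the same five carbons, one oxygen and eight hydrogens.

Comparing the two sides tells you which bonds change. C9-C2 breaks, and that opens the four-membered ring. O6-H6 breaks too, which strips the hydroxyl group of its hydrogen. C2-H6 forms, which hands that hydrogen to the ring carbon at the far end of the opened bond. O6-C9 rises to a double bond, and that is the new aldehyde group. Two bonds break, one forms and one gains in order, all in the same step. At the saddle point the reacting atoms C2, C9, O6 and H6 form a ring of four atoms. The bonds of the three-membered ring stand outside all of this: the drawing shows them on both sides.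

Each barrier is counted from the minimum at the reactant end of the path; all stand at ωB97M-V/def2-TZVP on geometries from B3LYP-D3(BJ)/def2-SVP in the gas phase. Zero-point and thermal terms come from a frequency calculation at B3LYP-D3(BJ)/def2-SVP, at 298.15 K. The first reaction's barrier in kcal/mol: electronic energy 70.0; with zero-point energy 65.3; enthalpy 65.3; free energy (harmonic, 1 atm) 65.3; free energy (low modes after Grimme, 1 M) 65.3.

The second reaction is a different kind of drawing, with no ring anywhere. Its left side is again a single molecule, here with one carbon, two nitrogens, one oxygen and four hydrogens. N5 carries one hydrogen and is joined to N8 by a drawn double bond. N8 has three neighbours: N5, an oxygen and C11, the carbon of a methyl group. N8 bears a formal positive charge and the oxygen, joined to it by a single bond, a formal negative charge. What goes in is a neutral molecule with the oxygen and the methyl group on one and the same nitrogen.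

On the right side the charges are gone. C11 now sits on N5, which keeps its hydrogen, and N8 has two neighbours, N5 and the oxygen. The product is a nitroso group on the nitrogen of methylamine. The atom count again comes out the same on both sides. Two bonds do the work: C11-N8 breaks and C11-N5 forms. The methyl group has moved from one nitrogen to its neighbour, with its three hydrogens still on C11. The double bond of the drawing stands between nitrogen and oxygen at the end, where it stood between the two nitrogens at the start.

The second reaction's barrier in kcal/mol: electronic energy 67.0; with zero-point energy 63.8; enthalpy 64.0; free energy (harmonic, 1 atm) 63.7; free energy (low modes after Grimme, 1 M) 63.7.

Look once more at the left side of each drawing: each shows one molecule, and the right side of each shows one molecule too. Moving the standard state from 1 atm to 1 M leaves both free-energy barriers as they are: in each reaction one species goes in and one saddle point comes out. The low modes' treatment after Grimme moves the first reaction's barrier by 0.0 and the second's by 0.0 kcal/mol in the last step, apart from the standard state.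

Return now to the two drawings and lay them next to each other. Each is a rearrangement, with the same atoms on both sides. Each also ends with a new double bond to oxygen, a carbon-oxygen double bond in the aldehyde of the first reaction and a nitrogen-oxygen double bond in the second reaction. In each, one group changes partners: a hydrogen goes from oxygen to carbon in the first reaction, a methyl group from nitrogen to nitrogen in the second. They part in several ways as well. The first reaction opens a ring, and the second has no ring to open. The first reactant carries no formal charge, and the second bears two. The first reaction breaks a carbon-carbon bond, the second a carbon-nitrogen bond.

Set the two drawings side by side at the atoms of the changing bonds, and one or more of the bonds that form or break in the first reaction end at a hydrogen atom, in the second reaction none does; both start from one molecule and end as one; the two are paired because their electronic barriers lie within 5.0 kcal/mol, their heavy atoms within three, they share no molecule and are not of one class. In electronic energy the first reaction's barrier is the higher by 3.0 kcal/mol, in free energy (low modes after Grimme, 1 M) by 1.6 kcal/mol: the gap has shrunk by 1.4 kcal/mol. Step by step, the first reaction's barrier less the second's changes by -1.5 with zero-point energy, by -0.2 on the way to enthalpy, by +0.3 on the way to free energy and by 0.0 kcal/mol in the last step: together -1.4 kcal/mol, from +3.0 kcal/mol in electronic energy to +1.6 kcal/mol in free energy (low modes after Grimme, 1 M); a plus raises the first reaction's barrier against the second's. The largest of the four parts is that of zero-point energy; among pairs of this kind (a hydrogen at the changing bonds in one reaction alone; both from one molecule to one) drawn as this one is, computed alike, in which one step leads at all, it is that step in 74 of every 100. Zero-point energy shifts the first reaction's barrier by -4.7 and the second reaction's by -3.2 kcal/mol; 1.5 kcal/mol lies between the two steps, and the lower one is the first reaction's. O6-H6 is the bond of the hydroxyl group, and it sits on C9 in the four-membered ring of the bicyclic alcohol. Above 2,500 cm-1 the first reaction has eight modes in the reactant and seven at the saddle point, the second four and four; in both the first count equals the number of bonds to hydrogen atoms; the first reaction has one such mode fewer at its saddle point and one bond to hydrogen that breaks, O6-H6; the second reaction has none fewer and none that breaks. In the two drawings, split into bonds to hydrogen and everything else, the modes above 2,500 cm-1 move the first reaction's barrier by -5.4 and the second's by -0.2 kcal/mol: the first reaction's part is the lower by 5.2 kcal/mol; all other modes together move the first's by +0.7 and the second's by -3.0 kcal/mol. Our two drawings again, the moving hydrogen on one side and the moving methyl group on the other: in this pair, as in 79 of 100 of its kind, the lower zero-point step is that of the reaction with a hydrogen among the atoms whose bonds form or break; here every pair of the kind is counted, whichever step leads, and only the two zero-point steps are compared. Stretches of bonds to hydrogen make up the modes above 2,500 cm-1; the first reaction's saddle point has one such stretch fewer than the reactant, that of the bond to hydrogen that breaks, and that stretch's zero-point energy comes off the barrier; all other modes together take back 3.7 kcal/mol of the 5.2 kcal/mol that the modes above 2,500 cm-1 put between the two zero-point steps.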